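Two groups sit on the reacting atoms of `CC(=O)c1ccc(/[CH:7]=[CH:9]/[CH2:5][Se@@:8](C)=[O:2])cc1>>CC(=O)c1ccc([C@@H:7]([CH:9]=[CH2:5])[O:2][Se:8]C)cc1`: an aryl ring with an acetyl group para to C7 stands on C7, and a methyl group stands on Se8. The step drawn here, read from left to right, is a [2,3]-sigmatropic rearrangement of an allylic sulfoxide or selenoxide (the Mislow-Evans type). The reactant is an allylic selenoxide. C7 and C9 share a double bond, drawn trans, and each of these two carbons carries one hydrogen. C9 is bonded to the methylene carbon C5, and C5 is bonded to Se8. Se8 has three neighbours in the reactant: C5, the methyl carbon and O2, the oxygen being drawn with a double bond to selenium. Se8 is also drawn as a stereocentre with a defined configuration. The product is a selenium-oxygen compound of a different connectivity: O2 bridges C7 and Se8, and Se8 keeps only O2 and the methyl carbon as neighbours. C7 is a stereocentre in the product, with four different partners: hydrogen, the aryl ring, C9 and O2. C9 and C5 make up a vinyl group with a methylene end. One bond forms, C7-O2, and one bond breaks, C5-Se8. C9-C5 rises to a double bond. C7-C9 drops to a single bond, and Se8-O2 drops to a single bond. At the saddle point the reacting atoms C7, C9, C5, Se8 and O2 form a ring of five atoms. The structures are the gas-phase ones throughout, and a solvent model is laid on them in single-point calculations; every barrier here is an electronic energy at B3LYP-D3(BJ)/def2-SVP; a barrier is counted from the reactant at its lowest located minimum. This step's barrier stands at 8.3 kcal/mol in the gas phase and at 9.9 kcal/mol in a conductor-like polarizable continuum model of toluene: a change of +1.6 kcal/mol. Taking the 157 counted steps of the class together, the median of the shifts is +1.5 kcal/mol, and +1.0 kcal/mol to +1.8 kcal/mol is the span of eight in ten; this step is one of the counted; it lies within that span. If a further step of this class is in question, the estimate of the barrier in the conductor-like model of toluene is the value in the gas phase plus 1.5 kcal/mol; the margin on that is 0.5 kcal/mol (so far does the span reach from its median); the margin takes up the spread of the shift: how near a continuum model comes to a real solvent is another matter. On the present step 8.3 kcal/mol plus 1.5 kcal/mol comes out at 9.8 kcal/mol; computed in the conductor-like model of toluene, the barrier is 9.9 kcal/mol; the gap, 0.1 kcal/mol, lies inside the margin; the barrier in the gas phase, left as it is, lies 1.6 kcal/mol from the value computed in the conductor-like model of toluene. With the geometries unchanged, a better level, ωB97M-V/def2-TZVP, gives this step a gas-phase barrier of 16.4 kcal/mol.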